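`CC(=O)O/[CH:3]=[CH:6]/[CH:9]=[CH2:8].c1ccc([CH:2]=[S:1])cc1`

An acetoxy group sits on C3 and a phenyl group on C2 in the reaction as drawn, `CC(=O)O/[CH:3]=[CH:6]/[CH:9]=[CH2:8].c1ccc([CH:2]=[S:1])cc1>>CC(=O)O[C@@H:3]1[CH:6]=[CH:9][CH2:8][C@H:2](c2ccccc2)[S:1]1`. The step drawn here, read from left to right, is a hetero-Diels-Alder reaction of a diene with a thiocarbonyl compound.

The diene `[CH2:8]=[CH:9]/[CH:6]=[CH:3]/OC(C)=O` is an open chain of four carbons in the sequence C3, C6, C9, C8. Double bonds join C3 to C6 and C9 to C8, and a single bond joins C6 to C9. The acetoxy group is attached to C3 through its single-bonded oxygen, and C3 also carries one hydrogen. C6 and C9 carry one hydrogen each, while C8 is a methylene end. The thiocarbonyl compound `[S:1]=[CH:2]c1ccccc1` is a thioaldehyde: C2 carries one hydrogen and is double-bonded to S1. On the right stands one molecule, `CC(=O)O[C@@H:3]1[CH:6]=[CH:9][CH2:8][C@H:2](c2ccccc2)[S:1]1`, with a six-membered ring that runs S1, C3, C6, C9, C8, C2 and back to S1. Two bonds form: C8-C2 joins the methylene end of the diene to the thiocarbonyl carbon, and C3-S1 joins the acetoxy-bearing end of the diene to sulfur. No bond breaks as drawn. C6-C3, C8-C9 and C2-S1 each drop to a single bond, and C9-C6 rises to a double bond. In the product, C3 is bonded to both the acetoxy oxygen and S1, and C2 is bonded to S1, C8 and the phenyl group. C8 is a methylene group between the ring's double bond and C2. C3 and C2 are drawn as stereocentres, each with one hydrogen.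

The comparison is of electronic energies in the gas phase; each reaction energy is taken between the separate, relaxed molecules of the two sides; the two levels differ in how the energy is computed, not in the structures: the geometries are those of B3LYP-D3(BJ)/def2-SVP. The reaction energy of this step is -34.0 kcal/mol at M06-2X/def2-TZVP, -37.5 kcal/mol at ωB97M-V/def2-TZVP; the shift is -3.5 kcal/mol. Over 160 counted steps of this class, the median shift is -2.8 kcal/mol and eight of ten fall between -4.3 kcal/mol and -1.4 kcal/mol; among those counted, this step lies inside that span. On a further step of the class, the estimate of the reaction energy at ωB97M-V/def2-TZVP is the value at M06-2X/def2-TZVP less 2.8 kcal/mol, with a margin of 1.5 kcal/mol, as far as that span reaches from the median; it is the shift's spread that the margin measures: how near either level comes to the true value is another matter; in this class the margin exceeds half of the median shift (1.5 kcal/mol against 2.8 kcal/mol): eight of ten counted steps shift the same way, by anything from -4.3 kcal/mol to -1.4 kcal/mol, so the rule gives the direction rather than the size. For this step the rule yields -34.0 kcal/mol less 2.8 kcal/mol, that is -36.8 kcal/mol, against -37.5 kcal/mol at ωB97M-V/def2-TZVP, 0.7 kcal/mol away, inside the margin; taken over unchanged, the value at M06-2X/def2-TZVP would lie 3.5 kcal/mol from the one at ωB97M-V/def2-TZVP.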